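Student: A paper quotes one barrier for this loss of dihydrogen; how does that number depend on the level at which it is evaluated?

Tutor: Let us begin with the molecule, `C[CH:4](C)/[N:9]=[CH:1]\[NH2:5]`. C4 carries two methyl groups and the hydrogen H4, and it is bonded to N9. N9 is doubly bonded to C1, a carbon that bears one hydrogen of its own. C1 in turn holds the amino nitrogen N5, and H5 is one of the two hydrogens on N5. The products are `[H]/[N:5]=[CH:1]/[N:9]=[C:4](C)C` and `[H][H]`. Reading one side against the other, C4-H4 breaks and N5-H5 breaks, while H4-H5 forms. Along the chain, C4-N9 rises to a double bond, C1-N9 drops to a single bond, and N5-C1 rises to a double bond. At the saddle point the reacting atoms H4, C4, N9, C1, N5 and H5 form a ring of six atoms.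

The saddle point and the minima on both sides of it were optimised at B3LYP-D3(BJ)/def2-SVP in the gas phase. The two other levels are single points on those structures. What does each of them do to the barrier? And how high is the barrier at each of the three?

A convention comes before any energy: what follows is electronic energy at B3LYP-D3(BJ)/def2-SVP in the gas phase wherever nothing else is named, with each barrier counted from the minimum at the reactant end of the path.

Take the shifts before the barriers themselves, one level after the other. In the calculation, going from B3LYP-D3(BJ)/def2-SVP to M06-2X/def2-TZVP//B3LYP-D3(BJ)/def2-SVP, in electronic energy in the gas phase, raises the barrier, counted from the minimum at the reactant end of the path, by 7.0 kcal/mol. For the other single-point level, going from B3LYP-D3(BJ)/def2-SVP to ωB97M-V/def2-TZVP//B3LYP-D3(BJ)/def2-SVP, in electronic energy in the gas phase, raises the barrier, counted from the minimum at the reactant end of the path, by 6.3 kcal/mol.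

Now the barriers, in the same order of levels. The geometry's own level yields a barrier of 53.8 kcal/mol in electronic energy above the minimum at the reactant end of the path at B3LYP-D3(BJ)/def2-SVP in the gas phase. Next comes a barrier of 60.8 kcal/mol in electronic energy above the minimum at the reactant end of the path at M06-2X/def2-TZVP//B3LYP-D3(BJ)/def2-SVP in the gas phase. The third value is a barrier of 60.1 kcal/mol in electronic energy above the minimum at the reactant end of the path at ωB97M-V/def2-TZVP//B3LYP-D3(BJ)/def2-SVP in the gas phase.

The reaction energies belong in a paragraph of their own. For the loss of H5 and H4 as dihydrogen the computed result is a 30.2 kcal/mol reaction energy in electronic energy between the minima at the two ends of the path at B3LYP-D3(BJ)/def2-SVP in the gas phase. The first single point has a 31.8 kcal/mol reaction energy in electronic energy between the minima at the two ends of the path at M06-2X/def2-TZVP//B3LYP-D3(BJ)/def2-SVP in the gas phase. The list closes with a 31.4 kcal/mol reaction energy in electronic energy between the minima at the two ends of the path at ωB97M-V/def2-TZVP//B3LYP-D3(BJ)/def2-SVP in the gas phase.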